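The groups on the reacting atoms can be read off the drawn reaction, `COC(=O)Oc1ccc([C:4]#[N+:6][S-:7])cc1.Cl[C:9]#[CH:5]>>COC(=O)Oc1ccc(-[c:4]2[n:6][s:7][cH:5][c:9]2Cl)cc1`. In `COC(=O)Oc1ccc([C:4]#[N+:6][S-:7])cc1`, C4 bears a benzene ring, and para to C4 that ring carries a methyl carbonate group, attached through one of its oxygens. C4 is joined to N6 by a triple bond, and N6 is joined to S7 by a single bond. N6 has a formal positive charge and S7 a formal negative charge. Neither N6 nor S7 bears a further group, so S7 is the terminal atom of an unbranched chain of three atoms that starts at C4. The partner `[CH:5]#[C:9]Cl` is a two-carbon alkyne with different groups at its ends: C9 bears chlorine and C5 bears hydrogen.

The step drawn here, read from left to right, is a 1,3-dipolar cycloaddition of a nitrile sulfide to an alkyne.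

The chain C4, N6, S7 is joined to the alkyne at both of its ends. C4-C9 forms between the carbon that bears the benzene ring and the carbon that bears chlorine. S7-C5 forms between the terminal sulfur and the carbon that bears hydrogen. These are the two new bonds, and no bond breaks: every atom of the two partners is present in the product, `COC(=O)Oc1ccc(-c2nscc2Cl)cc1`.

The product contains a five-membered ring of one nitrogen, one sulfur and three carbons. Walking round it gives C4, N6, S7, C5, C9 and back to C4. C4 stands between N6 and C9 and retains its benzene ring, so the ring substituent and the chlorine sit on neighbouring carbons. C9 stands between C4 and C5 and retains its chlorine. C5 stands between C9 and S7 and retains its hydrogen, so this hydrogen-bearing carbon is bonded directly to sulfur. N6 stands between C4 and S7 and carries no substituent, as does S7, and the formal charges of the two atoms are absent from the drawn product.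

C4-N6, a triple bond in the starting material, is a bond of the new ring in the product. C9-C5, the triple bond of the alkyne, is likewise a bond of the new ring. The methyl carbonate group and the benzene ring take no part in the bond changes of the step, and they reach the product as drawn in the starting material.

How far a bond has come means the share that it has made of its change in Wiberg bond order between the path's two ends; energies are electronic, at B3LYP-D3(BJ)/def2-SVP, in the gas phase, counted from the complex of the two partners. 16.2 kcal/mol is the barrier, -76.0 kcal/mol the reaction energy. At the saddle point C4-C9 measures 2.38 Å (bond order 0.21) and S7-C5 measures 2.66 Å (bond order 0.25). There the two forming bonds have come 19% of their way on the mean; in its class, 205 steps computed alike, the median is 18% and eight of ten lie between 16% and 20%: this step lies at the upper edge of that span, within a point of its end. Cut in two at their median reaction energy, -75.4 kcal/mol, these steps part so: the more downhill half has its saddle points at a median of 17%, the other half at 19%: in this class the bonds have come less far at the saddle points of the more downhill steps; this step is of the more downhill half. Three classes, computed alike and ordered by their median reaction energies, each with that median and, behind it, the median of how far the bonds have come at its saddle points: this step's class, 205 steps: -75.4 kcal/mol, 18%; a Claisen-type [3,3]-sigmatropic rearrangement of an allyl vinyl or allyl aryl ether, sulfide or amine, 2,117 steps: -16.3 kcal/mol, 44%; a loss of dihydrogen from a five-membered ring (a 1,4-elimination across the ring), 128 steps: +10.1 kcal/mol, 47%. Within 2 points of the median of this step's class: there lie eight of ten or more of its steps, and so much a next step of the class has to allow for; less far the more downhill that next step is. This step's reaction energy is better taken from ωB97M-V/def2-TZVP, which on the same geometries gives -83.8 kcal/mol. At ωB97M-V/def2-TZVP the median reaction energy for this step's class would be about -83 kcal/mol in place of -75.4 kcal/mol.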